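In `C[C:2]1=[CH:5][C@@H:1](C2OCCO2)[O:4]1>>C[C:2](/[CH:5]=[CH:1]/C1OCCO1)=[O:4]`, O4-C1 breaks, and no new pair of atoms is joined.

The step drawn here, read from left to right, is a four-electron ring opening of a 2H-oxete.

What is the molecule on the left? It is a four-membered ring of three carbons and one oxygen, with one carbon-carbon double bond in the ring. In `C[C:2]1=[CH:5][C@@H:1](C2OCCO2)[O:4]1`, O4 joins C1 and C2, and C2 is doubly bonded to C5. C2 carries a methyl group and C5 carries one hydrogen. C1 is a stereocentre with one hydrogen and a dioxolane substituent. The dioxolane is a five-membered ring of two oxygens and three carbons, bound through the carbon between its oxygens.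

What is the molecule on the right? It is an open-chain enone, `C[C:2](/[CH:5]=[CH:1]/C1OCCO1)=[O:4]`. C2 carries the methyl group, O4 and C5. C5 and C1 each carry one hydrogen, and the dioxolane on C1 stands trans to the acetyl group on C5 across C5-C1.

What becomes of the remaining bonds among these atoms? O4-C2 rises to a double bond, C5-C1 rises to a double bond, and C2-C5 drops to a single bond.

Only the level of the energy changes: the geometries are those of B3LYP-D3(BJ)/def2-SVP; a reaction energy is the difference between the reactant and the product, each at its lowest located minimum; all energies are electronic energies in the gas phase.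

From B3LYP-D3(BJ)/def2-SVP to B3LYP-D3(BJ)/def2-TZVP this step's reaction energy goes from -25.8 kcal/mol to -27.7 kcal/mol: a shift of -1.9 kcal/mol.

Within the class, over 319 counted steps, the same change of level shifts the reaction energy by -0.9 kcal/mol in the median, by -1.8 kcal/mol to -0.1 kcal/mol in eight of ten; this step, one of those counted, lies under that span.

Given a further step of the class, take 0.9 kcal/mol off its reaction energy at B3LYP-D3(BJ)/def2-SVP to estimate the one at B3LYP-D3(BJ)/def2-TZVP, allowing 0.9 kcal/mol, that span's farthest reach from its median; that margin is on the change of level alone.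

Worked on this step, -25.8 kcal/mol less 0.9 kcal/mol makes -26.7 kcal/mol; at B3LYP-D3(BJ)/def2-TZVP the calculation gives -27.7 kcal/mol, 1.0 kcal/mol away, outside the margin.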